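`CC/[N:3]=[CH:7]/[CH:2]=[C:6](/C)[O:8][SiH:4](C)C>>CC[N:3](/[CH:7]=[CH:2]\[C:6](C)=[O:8])[SiH:4](C)C`

`C/[C:6](=[CH:2]/[CH:7]=[N:3]/c1ccco1)[O:8][SiH:4](C)C>>C[C:6](/[CH:2]=[CH:7]\[N:3](c1ccco1)[SiH:4](C)C)=[O:8]`

Taken from left to right as drawn, the one reaction is a 1,5-shift of a silyl group from oxygen to nitrogen and so is the other.

The single change between the two structures: N3 carries an ethyl group in the ethyl member and a 2-furyl group in the 2-furyl member. Nothing else differs. The 2-furyl group is a five-membered ring of four carbons and one oxygen.

Now the two sides, told once for both members. On the left-hand side the chain runs N3, C7, C2, C6, O8, with double bonds N3-C7 and C2-C6, and the silyl group sits on O8 through Si4. On the right-hand side Si4 sits on N3, at the other end of the chain. The new bond is N3-Si4, and O8-Si4 is lost. C7-C2 rises to a double bond, and C6-O8 rises to a double bond. N3-C7 drops to a single bond, and C2-C6 drops to a single bond.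

The changed group stands directly on N3, an atom whose bonds change, on both sides of each reaction. The ethyl group is bonded to N3 through its methylene carbon, the 2-furyl group through the ring carbon next to the ring oxygen.

The reaction energies compared are electronic ones, from the single level B3LYP-D3(BJ)/def2-SVP; lower means further towards the negative; at 1.0 kcal/mol or less apart, two reaction energies are too close to call; either member's reaction energy is a difference between the reactant and the product, each at its lowest located minimum: right-hand side less left-hand side; in the solvent model no structure is relaxed again: reactants and products stand as optimised in the gas phase.

In the gas phase, -2.1 kcal/mol is computed as the reaction energy of the ethyl member, 4.7 kcal/mol as that of the 2-furyl member; the two differ by 6.8 kcal/mol, with the ethyl member the lower.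

The ethyl member has a reaction energy of -3.6 kcal/mol in a conductor-like polarizable continuum model of acetonitrile, the 2-furyl member one of 4.1 kcal/mol: a difference of 7.7 kcal/mol, and the ethyl member lies lower.

On paper, the 2-furyl member's reaction forwards and the ethyl member's backwards add up to an exchange, whose energy is the 2-furyl member's reaction energy less the ethyl member's.

The shifts from the gas phase to the conductor-like model of acetonitrile are -1.5 kcal/mol (the ethyl member) and -0.6 kcal/mol (the 2-furyl member): the difference goes from +6.8 kcal/mol to +7.7 kcal/mol, a change of 0.9 kcal/mol.

The count for this class covers 32 pairs built from 35 reactions: the median shift of a reaction energy is 1.1 kcal/mol in size, the median change of a difference 0.7 kcal/mol; eight in ten differences change by 1.5 kcal/mol or less; for the 20 pairs that can be ranked in the gas phase, the ranking in the conductor-like model of acetonitrile is the same in 17, reversed in none and too close to call in 3; this pair is part of that count.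

In the case of one more pair from this class, the difference in the conductor-like model of acetonitrile can be put equal to the one in the gas phase, a rule that is off by 1.5 kcal/mol or less eight times out of ten; in 17 of the 20 ranked pairs the lower member stays the same; one reaction energy alone shifts by 1.1 kcal/mol in the median, more than the 0.7 kcal/mol of a difference but short of double; the 1.5 kcal/mol reflects how the differences scatter, not how accurate the continuum model is.

For this pair the rule is off by 0.9 kcal/mol, a miss within the 1.5 kcal/mol that covers eight pairs in ten; the ethyl member stays the lower member, in the gas phase and in the conductor-like model of acetonitrile.

How often such an estimate holds was counted on some computed cases of the class; for further cases it may hold less often.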